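Which groups sit on or next to the reacting atoms? All of them can be read from the drawn reaction, `C=C[C:8]#[N+:2][O-:4].CN(C)/[CH:7]=[CH:1]/C=O>>C=C[C:8]1=[N:2][O:4][C@@H:7](N(C)C)[C@@H:1]1C=O`.

What does the first molecule bring? In `C=C[C:8]#[N+:2][O-:4]` the carbon C8 carries a vinyl group, whose carbon-carbon double bond stands right next to a reacting atom and is drawn the same on both sides of the arrow. C8 is joined by a triple bond to N2, which has a formal positive charge. N2 is joined by a single bond to O4, which has a formal negative charge.

And the second molecule? In `CN(C)/[CH:7]=[CH:1]/C=O` the carbons C7 and C1 are joined by a double bond, drawn trans. C7 carries a hydrogen and a dimethylamino group, bound through its nitrogen. C1 carries a hydrogen and an aldehyde group, bound through its carbonyl carbon. Each carbon of this double bond thus has one group besides its hydrogen, and the two groups differ: a nitrogen stands on C7, a carbon on C1.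

As drawn, from left to right, this step is a 1,3-dipolar cycloaddition of a nitrile oxide to an alkene.

Which atoms meet? C8 meets C1, and C8-C1 forms. O4 meets C7, and O4-C7 forms. Two bonds form in this one step. C8-N2 drops to a double bond, and C1-C7 drops to a single bond.

What stands at the end of the arrow? The product is `C=C[C:8]1=[N:2][O:4][C@@H:7](N(C)C)[C@@H:1]1C=O`, a ring of five atoms that runs from C8 to N2, on to O4, C7 and C1, and back to C8. C8 and N2 are joined by a double bond in this ring, and the formal charges of the first molecule are gone. The vinyl group stays on C8, the aldehyde group stays on C1, and the dimethylamino group stays on C7. The vinyl and aldehyde groups now stand on neighbouring ring atoms, and the dimethylamino group stands on the ring carbon bound to O4. C7 and C1 each keep one hydrogen and are drawn as stereocentres, each with four different neighbours.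

What do the reacting atoms make between the two ends? At the saddle point C8, N2, O4, C7 and C1 form a ring of five atoms.

Energies are electronic, at B3LYP-D3(BJ)/def2-SVP in the gas phase, counted from the complex of the two partners; how far a bond has come means the share made of its change in Wiberg bond order between the path's two ends. 17.0 kcal/mol is the barrier, -17.2 kcal/mol the reaction energy. The saddle point has C8-C1 at 2.13 Å (bond order 0.33) and O4-C7 at 2.45 Å (bond order 0.16).

On the mean the two forming bonds have come 27% of their way at the saddle point; the 1,461 steps of its class computed alike show a median of 26%, eight of ten between 21% and 31%: this step lies inside that span. Halved at the median of their reaction energies, -34.6 kcal/mol, these steps show a median of 24% at the saddle points of the more downhill half and of 29% in the other half: in this class the bonds have come less far at the saddle points of the more downhill steps; this step is of the less downhill half. Three classes computed alike, in the order of their median reaction energies, each with that median and with the median of how far the bonds have come at its saddle points: this step's own class, 1,461 steps: -34.6 kcal/mol, 26%; 2,117 steps of the kind a Claisen-type [3,3]-sigmatropic rearrangement of an allyl vinyl or allyl aryl ether, sulfide or amine: -16.3 kcal/mol, 44%; 158 steps of the kind a loss of carbon monoxide from a furan-2,3-dione to an alpha-oxoketene: +18.8 kcal/mol, 69%. In this step's class the bonds have come within 5 points of the class's median in eight of ten or more of the steps: so much to allow for on a next step of the class; less far the more downhill that next step is. For steps of this kind the more reliable ωB97M-V/def2-TZVP puts the reaction energy about 10 kcal/mol lower than B3LYP-D3(BJ)/def2-SVP does, which would make it about -27 kcal/mol for this step. At ωB97M-V/def2-TZVP the median reaction energy for this step's class would be about -45 kcal/mol in place of -34.6 kcal/mol.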